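In `C[C@H](C1CCC1)[c:4]1[n:7][s:5][c:3](=O)[o:9]1>>C[C@H](C1CCC1)[C:4]#[N+:7][S-:5].O=[C:3]=[O:9]`, the bonds that have to break are C4-O9 and S5-C3. The step drawn here, read from left to right, is a loss of carbon dioxide from a 1,3,4-oxathiazol-2-one to a nitrile sulfide. The ring of the reactant, `C[C@@H]([c:4]1[n:7][s:5][c:3](=O)[o:9]1)C1CCC1`, has five members: C4, N7, S5, C3 and O9. C3 lies between S5 and O9 and carries a carbonyl oxygen outside the ring. C4 lies between N7 and O9 and carries the side chain, which is attached through a stereogenic carbon bearing one hydrogen, a methyl group and a cyclobutyl ring. With C4-O9 and S5-C3 gone, the ring atoms are shared between two molecules. Neither product contains a new bond between atoms that were apart in the reactant. One product, `C[C@@H]([C:4]#[N+:7][S-:5])C1CCC1`, is an open chain of C4, N7 and S5 with the side chain on C4. C4-N7 is drawn there as a triple bond, N7 bears a formal positive charge, and S5, at the end of the chain, bears a formal negative charge. The other product, `O=[C:3]=[O:9]`, contains C3, O9 and the former carbonyl oxygen, with C3-O9 drawn as a double bond and C3 doubly bonded to each oxygen. Both levels are run on one set of geometries, from B3LYP-D3(BJ)/def2-SVP; each reaction energy is taken between the separate, relaxed molecules of the two sides; electronic energies in the gas phase are used throughout. This step's reaction energy reads 12.2 kcal/mol at B3LYP/def2-SVP and 15.6 kcal/mol at B3LYP-D3(BJ)/def2-SVP: the reaction energy shifts by +3.4 kcal/mol. Over 261 counted steps of this class, the shift has its median at +4.8 kcal/mol; +4.5 kcal/mol to +5.3 kcal/mol holds eight of ten; among those counted, this step lies under that span. As to a further step of the class, add 4.8 kcal/mol to the value at B3LYP/def2-SVP, and the result estimates that step's reaction energy at B3LYP-D3(BJ)/def2-SVP, usually to within 0.5 kcal/mol (how far that span reaches from its median); it is the shift's spread that the margin measures: how near either level comes to the true value is another matter. On this step: 12.2 kcal/mol plus 4.8 kcal/mol gives 17.0 kcal/mol, against 15.6 kcal/mol at B3LYP-D3(BJ)/def2-SVP; the difference, 1.4 kcal/mol, is outside the margin.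

How often such an estimate holds was counted on some computed cases of the class; for further cases it may hold less often.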